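The structures as drawn are `c12c(c(=O)c3cc4ccccc4cc3n1C)c(OC[CH:5]=[CH2:6])[c:9]c1c2C(C)(C)C(=C)O1>>Cn1c2c(c(c3cc4c(cccc4)cc31)=O)c1OC[C@@H:5]([c:9]1c1OC(C(C)(c21)C)=C)[CH2:6]`. In the reactant, C9 is an aromatic ring carbon that bears the radical and carries no hydrogen. One neighbour of C9 bears the allyloxy group. The other neighbour bears the oxygen of the fused five-membered ring, which also holds a gem-dimethyl carbon and an exocyclic methylene. C5 is the inner alkene carbon of the allyl group, and C6 is its terminal methylene carbon.

Which bonds change between the two drawn structures? C5-C9 forms, and C6-C5 drops to a single bond. In the product the radical sits on C6. The new ring also holds the allyl group's remaining methylene carbon, the ether oxygen and the aromatic carbon bearing that oxygen. The reaction is a five-membered ring closure by an aryl radical on an allyl group.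

How long is the forming bond at the saddle point, and how long is the alkene bond beside it? The optimised structure there has C5-C9 measuring 2.37 Å at the saddle, alongside C6-C5 at 1.34 Å in the transition structure.

What are the reference lengths for these bonds? The alkene bond has its own in the reactant, C6-C5 at 1.32 Å at the path's start. The new ring carries a C5-C9 separation of 1.51 Å at the path's product end, next to C6-C5 at 1.49 Å at the end of the path.

Now the energies: the scale is gas-phase free energy (low modes treated after Grimme, 298 K, 1 atm), from the reactant-side minimum. The neural network potential OrbMol v2 yielded both geometries and energies.

How high is the climb to this transition state? The calculation gives a barrier of 2.9 kcal/mol. A single starting conformer stands behind the barrier.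

And where does the step finish? For the step as a whole there is a reaction energy that comes to -36.1 kcal/mol from start to end of the path. The potential approximates ωB97M-V/def2-TZVPD.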